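`CS[C:6](=[S:5])[O:1][c:3]1ccccc1C#N`

Note to self, start from the drawing. C3 is a carbon of a benzene ring, the ring carbon next to it carries a cyano group, and the other four ring positions carry hydrogen. C6 is the carbon bonded to both O1 and S5, and its third partner is the sulfur of a methylsulfanyl group. The reaction as drawn: `CS[C:6](=[S:5])[O:1][c:3]1ccccc1C#N>>CS[C:6]([S:5][c:3]1ccccc1C#N)=[O:1]`. The step drawn here, read from left to right, is a 1,3 shift of an aryl group from oxygen to sulfur in O-aryl thiono compounds. On the left stands a neutral thiono compound: O1 bridges C3 and C6, and S5 is a terminal atom with C6 as its only partner, through a double bond. On the right stands a neutral carbonyl compound: S5 bridges C3 and C6, and O1 is the terminal atom, doubly bonded to C6. The two sides are isomers. One bond forms and one breaks: C3-S5 is the new bond, linking the ring carbon to sulfur, and C3-O1 breaks. Within the same set of four atoms, O1-C6 rises to a double bond and C6-S5 drops to a single bond. The comparison is of electronic energies in the gas phase; reaction energies are differences between the reactant and the product, each at its lowest located minimum; the geometries come from B3LYP-D3(BJ)/def2-SVP and stay the same at both levels. At M06-2X/def2-TZVP this step's reaction energy is -13.5 kcal/mol; at ωB97M-V/def2-TZVP it is -14.9 kcal/mol; that is a shift of -1.4 kcal/mol. For this class (253 counted steps), the same change of level shifts the reaction energy by -1.2 kcal/mol in the median, by -1.5 kcal/mol to -1.1 kcal/mol in eight of ten; not among those counted, this step lies inside that span. With a further step of this class in hand, its reaction energy at M06-2X/def2-TZVP less 1.2 kcal/mol stands for the one at ωB97M-V/def2-TZVP; 0.3 kcal/mol is the margin (how far that span reaches from its median); the margin tells how well the one level can stand in for the other in this class, not how accurate either is. Worked on this step, -13.5 kcal/mol less 1.2 kcal/mol makes -14.7 kcal/mol; at ωB97M-V/def2-TZVP the calculation gives -14.9 kcal/mol, 0.2 kcal/mol away, inside the margin; without the median shift the two values lie 1.4 kcal/mol apart.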